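The ring of atoms in which the bonds change can be read from the reaction as drawn: `FC(F)(F)[C:8]([CH:5]=[CH2:4])=[CH2:1].C[C:6](C)=[CH:9][N+](=O)[O-]>>C[C:6]1(C)[CH2:4][CH:5]=[C:8](C(F)(F)F)[CH2:1][C@@H:9]1[N+](=O)[O-]`. As drawn, from left to right, this step is a Diels-Alder reaction. Two bonds form, C4-C6 and C1-C9. In the same step C5-C8 rises to a double bond, while C4-C5, C8-C1 and C6-C9 each drop to a single bond. The trifluoromethyl group stands on C8, the nitro group on C9, and two methyl groups on C6. At the saddle point the reacting atoms C1, C8, C5, C4, C6 and C9 form a ring of six atoms, and the transition state is exo.

The saddle point and the minima on both sides were optimised at B3LYP-D3(BJ)/def2-SVP in the gas phase, and each other level in this discussion is a single point on those structures. How high is the barrier at the level of the optimisation? What does each single point give for this one saddle point? And how far does each of those values stand from the reference?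

Unless the sentence names something else, read every energy as electronic energy at B3LYP-D3(BJ)/def2-SVP in the gas phase and every barrier as measured from the separated molecules.

The reference comes from the optimisation's own level, where the calculation finds a barrier of 11.7 kcal/mol above the separated molecules, in electronic energy at B3LYP-D3(BJ)/def2-SVP in the gas phase. Two single points carry a name close to that of the reference level. One of them yields a barrier of 23.2 kcal/mol above the separated molecules, in electronic energy at B3LYP/6-31G(d)//B3LYP-D3(BJ)/def2-SVP in the gas phase. The other comes to a barrier of 16.6 kcal/mol above the separated molecules, in electronic energy at B3LYP-D3(BJ)/def2-TZVP//B3LYP-D3(BJ)/def2-SVP in the gas phase. Two levels with other names complete the set. For the saddle point and the separated molecules, the first of these yields a barrier of 16.1 kcal/mol above the separated molecules, in electronic energy at M06-2X/6-311+G(d,p)//B3LYP-D3(BJ)/def2-SVP in the gas phase. The second gives a barrier of 18.9 kcal/mol above the separated molecules, in electronic energy at ωB97M-V/def2-TZVP//B3LYP-D3(BJ)/def2-SVP in the gas phase.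

The other end of the path raises the same question, now for the drawn product against the two separate reactants. The optimised minima carry a -49.1 kcal/mol reaction energy between the separate, relaxed molecules of the two sides, in electronic energy at B3LYP-D3(BJ)/def2-SVP in the gas phase. The next single point in the order used above yields a -38.0 kcal/mol reaction energy between the separate, relaxed molecules of the two sides, in electronic energy at B3LYP/6-31G(d)//B3LYP-D3(BJ)/def2-SVP in the gas phase. Its neighbour gives a -40.6 kcal/mol reaction energy between the separate, relaxed molecules of the two sides, in electronic energy at B3LYP-D3(BJ)/def2-TZVP//B3LYP-D3(BJ)/def2-SVP in the gas phase. Then comes a -51.3 kcal/mol reaction energy between the separate, relaxed molecules of the two sides, in electronic energy at M06-2X/6-311+G(d,p)//B3LYP-D3(BJ)/def2-SVP in the gas phase. The set closes with a -50.7 kcal/mol reaction energy between the separate, relaxed molecules of the two sides, in electronic energy at ωB97M-V/def2-TZVP//B3LYP-D3(BJ)/def2-SVP in the gas phase.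

Back at the saddle point, the remaining question is the distance of each barrier from the reference, level by level. Taking the single points in the same order, with B3LYP-D3(BJ)/def2-SVP as the reference, B3LYP/6-31G(d)//B3LYP-D3(BJ)/def2-SVP gives a barrier, counted from the separated molecules, that is 11.5 kcal/mol higher, in electronic energy in the gas phase. For the next one, with B3LYP-D3(BJ)/def2-SVP as the reference, B3LYP-D3(BJ)/def2-TZVP//B3LYP-D3(BJ)/def2-SVP gives a barrier, counted from the separated molecules, that is 4.9 kcal/mol higher, in electronic energy in the gas phase. Turning to the two levels with other names, with B3LYP-D3(BJ)/def2-SVP as the reference, M06-2X/6-311+G(d,p)//B3LYP-D3(BJ)/def2-SVP gives a barrier, counted from the separated molecules, that is 4.4 kcal/mol higher, in electronic energy in the gas phase. Finally, with B3LYP-D3(BJ)/def2-SVP as the reference, ωB97M-V/def2-TZVP//B3LYP-D3(BJ)/def2-SVP gives a barrier, counted from the separated molecules, that is 7.2 kcal/mol higher, in electronic energy in the gas phase.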